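`C=C/[CH:7]=[N+:2](\C)[CH2-:3].C[C:9]#[C:6]CO`

C7-C6 and C3-C9 have to be made in `C=C/[CH:7]=[N+:2](\C)[CH2-:3].C[C:9]#[C:6]CO>>C=C[C@@H:7]1[N:2](C)[CH2:3][C:9](C)=[C:6]1CO`. Nothing has to break outright. C7-N2 drops to a single bond. C6-C9 is drawn triple on the left and double on the right. The new ring holds C7, N2, C3, C9 and C6: five atoms.

I put the second reaction beside it. It starts from `[CH2-:3]/[N+:2](C)=[CH:7]/C` and meets the same partner, `CC#CCO`. One thing differs: the group on C7. That group is vinyl in one member and methyl in the other. C7 gains a bond, so the change sits directly on a reacting atom. C3 is a methylene end in both members.

What does the swap do to the barrier? Does only C7-C6 respond, or does C3-C9 respond too? I need energies now. Here the level is ωB97M-V/def2-TZVP//B3LYP-D3(BJ)/def2-SVP in the gas phase, energies are told in electronic energy and a barrier is measured from the separated molecules, save where something else is named. In the calculation, from the vinyl member to the methyl member the barrier in electronic energy above the separated molecules at ωB97M-V/def2-TZVP//B3LYP-D3(BJ)/def2-SVP in the gas phase goes down by 2.4 kcal/mol, from 0.8 kcal/mol to -1.6 kcal/mol.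

I go to the two transition states. The bond orders are of Wiberg's kind, in the IAO basis, at B3LYP-D3(BJ)/def2-SVP. I start with the bond on the atom that carries the group, C7-C6. The two members are about the same in the C7-C6 distance and the share of its change in bond order that C7-C6 has made, all at the transition state.

Then I move away from the group, to C3-C9. How long is it in each member? C3-C9 at the transition state of the methyl member, 2.53 Å, is longer than that bond at the transition state of the vinyl member, 2.35 Å. How far has it come? The share of its change in bond order that C3-C9 has made at the transition state of the methyl member, 17%, is smaller than that at the transition state of the vinyl member, 24%.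

Now I compare the two new bonds inside each member. C3-C9 at the transition state of the vinyl member, 2.35 Å, is shorter than C7-C6, 2.58 Å. C7-C6 at the transition state of the methyl member, 2.60 Å, is longer than C3-C9, 2.53 Å. And the bond orders of the methyl member? C3-C9 and C7-C6 are about equally far along at the transition state of the methyl member.

Where on the path do these saddle points sit? The transition state is early in both members. Where does the step end? The reaction energy in electronic energy between the separate, relaxed molecules of the two sides at ωB97M-V/def2-TZVP//B3LYP-D3(BJ)/def2-SVP in the gas phase for the vinyl member, -83.6 kcal/mol, is higher than that for the methyl member, -91.6 kcal/mol.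

I look at the pair of barriers once again. The barrier in electronic energy above the separated molecules at B3LYP-D3(BJ)/def2-SVP in the gas phase for the methyl member, -3.6 kcal/mol, is lower than that for the vinyl member, -1.2 kcal/mol.

Does the C3-C9 distance at the transition state go along with the barrier here?

In this pair the lower barrier in electronic energy above the separated molecules at ωB97M-V/def2-TZVP//B3LYP-D3(BJ)/def2-SVP in the gas phase goes with the longer C3-C9 distance at the transition state.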